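On seeing the structures, the forecaster asked which bonds two such molecules could trade.

The reaction as drawn is `C[C:4](C)=[CH:8]N.C[NH:5][CH:6]=O>>C[C:4](C)([CH:6]=O)[C@@H:8](N)[NH:5]C`. Partner A is `C[NH:5][CH:6]=O`, which bears N5 and C6, and partner B is `C[C:4](C)=[CH:8]N`, which bears C4 and C8. N5 carries a methyl group and one hydrogen, and C6 carries the oxygen of the formyl group. C4 carries two methyl groups, and C8 carries an amino group and one hydrogen. Two bonds form, C6-C4 and N5-C8, and one breaks, N5-C6, while C4-C8 drops to a single bond. The reacting atoms form a ring of four atoms at the transition state.

What should the climb cost? The forecaster expected the amino group on C8 to make C4 electron-rich, and it reasoned that C4 would attack the carbonyl carbon C6. Positive charge should then build at C8, where the amino group would hold it as an iminium-like centre until N5 arrived. The forecaster reasoned that breaking the amide carbon-nitrogen bond would be costly. It expected poor orbital overlap in a four-membered arrangement. It assumed that a reaction with no proton relay and no catalyst would pay heavily for this. The forecaster concluded that these costs would outweigh the favourable push-pull pattern, and it guessed a figure for the barrier.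

What should the transition state look like? The forecaster expected the attack on the carbonyl to drive C6-C4 further than N5-C8, and it guessed a length for each. The forecaster judged the whole exchange roughly thermoneutral, with both forming bonds partly made. It concluded that the transition state would be central.

Now the calculation, and the height of the climb. Barriers are counted from the separated molecules; unless something else is named they are given in electronic energy, in the gas phase, at ωB97M-V/def2-TZVP//B3LYP-D3(BJ)/def2-SVP. The saddle point comes out with a 39.4 kcal/mol barrier in electronic energy above the separated molecules at B3LYP-D3(BJ)/def2-SVP in the gas phase. For the final energies the calculation has a 42.0 kcal/mol barrier in electronic energy above the separated molecules at ωB97M-V/def2-TZVP//B3LYP-D3(BJ)/def2-SVP in the gas phase. The blind forecast of 42.0 kcal/mol for the barrier in electronic energy above the separated molecules at ωB97M-V/def2-TZVP//B3LYP-D3(BJ)/def2-SVP in the gas phase was exactly right, which counts as a hit.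

Where do the three bonds stand at the saddle point? The optimised structure has a C6-C4 distance of 1.71 Å at the transition state. The forecast of 2.00 Å for C6-C4 was 0.29 Å too long. The other new bond shows an N5-C8 distance of 2.21 Å. The forecast of 2.30 Å for N5-C8 was 0.09 Å too long, which counts as a hit. The bond that breaks starts from an N5-C6 distance of 1.36 Å at the reactant end of the path and stands at an N5-C6 distance of 1.56 Å at the transition state.

What motion carries the system across? The saddle geometry has a single imaginary frequency of 346i cm-1. Of the stretching of the three forming and breaking bonds in the imaginary mode, N5-C8 makes up 70%.

Which partner pays for reaching that geometry? The electronic distortion energy of partner A at B3LYP-D3(BJ)/def2-SVP in the gas phase, 46.1 kcal/mol, is larger than that of partner B, 22.1 kcal/mol. Between the two partners the calculation finds an electronic interaction energy of -28.8 kcal/mol between the two distorted partners at the transition state at B3LYP-D3(BJ)/def2-SVP in the gas phase.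

Which way do the electrons go? The frontier orbitals in play are the HOMO of partner B at -5.1 eV at B3LYP-D3(BJ)/def2-SVP and the LUMO of partner A at 0.7 eV at B3LYP-D3(BJ)/def2-SVP. The gap from the HOMO of partner B to the LUMO of partner A at B3LYP-D3(BJ)/def2-SVP, 5.9 eV, is smaller than the gap from the HOMO of partner A to the LUMO of partner B at B3LYP-D3(BJ)/def2-SVP, 8.2 eV. By bond order is meant the Wiberg bond order in the IAO basis, by charge the IAO charge, at B3LYP-D3(BJ)/def2-SVP. Partner A has taken up 0.40 e of charge at the transition state, and partner B has given up 0.40 e of charge at the transition state.

How far has each bond travelled toward the product? C6-C4 has covered 73% of the way to its product bond order at the transition state, and N5-C8 has covered 27% of the way to its product bond order. N5-C6 has covered 36% of the way to its product bond order. The three forming and breaking bonds have made 45% of their change in bond order on average, and along the path the bonds change in one stage. The blind forecast that the transition state would be central holds: the saddle point is central.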